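Two bonds have to be made in `C1C[N+:7]([O-:1])=[CH:2]C1.FC(F)(F)[N:4]=[CH2:6]>>FC(F)(F)[N:4]1[C@H:2]2CCC[N:7]2[O:1][CH2:6]1`: C2-N4 and O1-C6. No bond is drawn as breaking. C2-N7 drops to a single bond. N4-C6 drops to a single bond in the same step.

The left molecule, `[O-:1][N+:7]1=[CH:2]CCC1`, is a five-membered ring. N7 stands in that ring, carries a formal positive charge and bears O1, which carries a formal negative charge. C2 is the ring carbon doubly bonded to N7, and it bears one hydrogen. The other three ring carbons are methylene groups, and the drawing leaves them as they are. The right molecule, `[CH2:6]=[N:4]C(F)(F)F`, is an open chain: N4 bears the trifluoromethyl group and is doubly bonded to C6, a methylene end.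

In `FC(F)(F)[N:4]1[CH2:6][O:1][N:7]2CCC[C@@H:2]21`, a new five-membered ring runs through C2, N4, C6, O1 and N7, and it shares the C2-N7 bond with the old ring. O1 is now joined to N7 and C6, and N4 is joined to C2, C6 and the trifluoromethyl group. The formal charges on N7 and O1 are gone, and C2 is a stereocentre. As drawn, from left to right, this step is a 1,3-dipolar cycloaddition of a nitrone to an imine.

The drawing gives neither distances nor energies along the way, and these come next. Barriers are counted from the complex of the two partners; unless something else is named they are given in electronic energy, in the gas phase, at B3LYP-D3(BJ)/def2-SVP. The charges are IAO charges and the bond orders are of Wiberg's kind, in the IAO basis.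

How far apart do C2 and N4 stand, and O1 and C6, at the near end of the stretch in which the bonds change? At 1% of the stretch of the path in which the bonds change the electronic energy at B3LYP-D3(BJ)/def2-SVP in the gas phase is 1.6 kcal/mol above the complex of the two partners, with C2-N4 at 2.81 Å (bond order 0.04), O1-C6 at 2.38 Å (0.13).

Where does the transition state lie? The transition state lies at 54% of the stretch of the path in which the bonds change. Along the path the bonds change in one stage.

How high is it? The calculation arrives at a barrier in electronic energy above the complex of the two partners at B3LYP-D3(BJ)/def2-SVP in the gas phase that comes to 10.1 kcal/mol. Beside it stands a barrier in electronic energy above the complex of the two partners at ωB97M-V/def2-TZVP//B3LYP-D3(BJ)/def2-SVP in the gas phase that comes to 8.9 kcal/mol.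

How long are C2-N4 and O1-C6 at that saddle point? At 54% of the stretch of the path in which the bonds change the electronic energy at B3LYP-D3(BJ)/def2-SVP in the gas phase is 10.1 kcal/mol above the complex of the two partners, with C2-N4 at 2.24 Å (bond order 0.28), O1-C6 at 1.75 Å (0.58).

How far have the two forming bonds come there, counted in bond order? The two forming bonds have made 43% of their change in bond order at the transition state, on average: by that measure (under 40% early, over 60% late) it is central; where it lies on the way, in per cent of the stretch, is another measure.

Then C2-N4 and O1-C6 come up once more, at a third point of the path. At 73% of the stretch of the path in which the bonds change the electronic energy at B3LYP-D3(BJ)/def2-SVP in the gas phase is 5.7 kcal/mol above the complex of the two partners, with C2-N4 at 1.98 Å (bond order 0.55), O1-C6 at 1.54 Å (0.82). At 73% of that stretch the path is not yet at its end: the energy there lies 20.8 kcal/mol above the minimum at the product end of the path. For the step as a whole the calculation finds a reaction energy of -15.1 kcal/mol in electronic energy between the minima at the two ends of the path at B3LYP-D3(BJ)/def2-SVP in the gas phase.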